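The opening thought on seeing `C[N:6]1[C:8](=[O:7])[C:9](=O)[C:5](F)=[C:2]1C(F)(F)F>>C/[N:6]=[C:2](\C(F)(F)F)[C:5](F)=[C:9]=O.[C-:8]#[O+:7]` would be that the five-membered ring must give up C8 with O7 as carbon monoxide and unfold into an open chain. As drawn, from left to right, this step is a loss of carbon monoxide from a pyrrole-2,3-dione to an imidoylketene. The ring consists of N6, C8, C9, C5 and C2. N6 carries a methyl group, C5 a fluorine atom and C2 a trifluoromethyl group. C8 is a carbonyl carbon bonded to N6 and to C9, the second carbonyl carbon of the ring. As drawn, N6-C8 and C8-C9 break. In the drawn product N6-C2 rises to a double bond, C9-C5 rises to a double bond, C8-O7 rises to a triple bond and C5-C2 drops to a single bond.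

The forecaster reasoned that C8-C9 would be weak, since it joins two carbonyl carbons. It reasoned that the lone pair on N6 would bind N6-C8 tighter. The forecaster expected C8-C9 to have stretched a good deal at the transition state, and it expected N6-C8 to lag behind. The forecaster thought that breaking two bonds to one carbonyl carbon would be costly. The forecaster assumed that the open chain plus carbon monoxide would lie above the closed ring. It judged that the fluorine on C5 should ease the step somewhat. The forecaster concluded that the transition state would be central, since both bonds should break a good way before the new double bonds could be complete.

The optimised structures come next. In the calculation the path takes N6-C8 from an N6-C8 distance of 1.39 Å at the reactant end of the path to an N6-C8 distance of 2.24 Å at the transition state. The forecast of 1.75 Å for N6-C8 proved 0.49 Å too short. The bond C8-C9 goes from a C8-C9 distance of 1.57 Å at the reactant end of the path to a C8-C9 distance of 2.37 Å at the transition state. The forecast of 2.05 Å for C8-C9 proved 0.32 Å too short. The saddle point carries a single imaginary frequency of 166i cm-1. N6-C8 makes up 36% of the stretching of the two breaking bonds in the imaginary mode, and C8-C9 makes up 64% of the stretching of the two breaking bonds in the imaginary mode.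

How far have the bonds come at this point? By bond order is meant the Wiberg bond order in the IAO basis, by charge the IAO charge, at B3LYP-D3(BJ)/def2-SVP. On that scale, the bond order of N6-C8 at the transition state, 0.22, and that of C8-C9, 0.18, are about the same. Elsewhere in the structure stand a bond order of 1.76 for N6-C2 at the transition state, a bond order of 1.47 for C9-C5 and a bond order of 1.12 for C5-C2. The departing unit has a bond order of 2.40 for C8-O7. The charge on the departing carbon runs from 0.38 e on C8 at the reactant end of the path to 0.18 e on C8 at the transition state. Its neighbour in the ring goes from 0.29 e on C9 at the reactant end of the path to 0.42 e on C9 at the transition state. N6-C8 has made 83% of its change in bond order, and C8-C9 has made 79% of its change in bond order. On average the two breaking bonds stand at 81% of their change in bond order, and the structure has a synchronicity of 0.98 at the transition state. As to the position of the saddle point along the path, the blind forecast that the transition state would be central does not hold: the saddle point is late.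

The energies remain. For them, the level is ωB97M-V/def2-TZVP//B3LYP-D3(BJ)/def2-SVP in the gas phase, the energies are given in enthalpy and a barrier is counted from the minimum at the reactant end of the path, unless something else is named. What does the open chain plus carbon monoxide cost? The calculation gives a reaction energy that comes to 34.0 kcal/mol in enthalpy between the minima at the two ends of the path at ωB97M-V/def2-TZVP//B3LYP-D3(BJ)/def2-SVP in the gas phase. A continuum treatment enters next. Going from the gas phase to a conductor-like polarizable continuum model of toluene at B3LYP-D3(BJ)/def2-SVP, in electronic energy, raises the barrier, counted from the reactant at its lowest located minimum, by 2.2 kcal/mol. Going from the gas phase to a conductor-like polarizable continuum model of acetonitrile at B3LYP-D3(BJ)/def2-SVP, in electronic energy, raises the barrier, counted from the reactant at its lowest located minimum, by 4.0 kcal/mol. How high is the saddle point itself? Level after level on the same structures (the saddle point and the minima on both sides, from B3LYP-D3(BJ)/def2-SVP), the barrier in enthalpy above the minimum at the reactant end of the path in the gas phase reads 48.7 kcal/mol at B3LYP-D3(BJ)/def2-SVP, 45.7 kcal/mol at B3LYP/6-31G(d), 44.6 kcal/mol at M06-2X/6-311+G(d,p), 47.3 kcal/mol at M06-2X/6-31G(d) and 45.5 kcal/mol at ωB97M-V/def2-TZVP. The blind forecast of 37.0 kcal/mol for the barrier in enthalpy above the minimum at the reactant end of the path at ωB97M-V/def2-TZVP//B3LYP-D3(BJ)/def2-SVP in the gas phase proved 8.5 kcal/mol too low.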